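`CC(C)[C:1]1=[C:8](C)[CH2:4][S@@:9](=O)[O:2][CH2:7]1`

The ring in which the bonds change is the six-membered ring of the reactant, which runs C1, C8, C4, S9, O2, C7 and closes at C1. The step as drawn is `CC(C)[C:1]1=[C:8](C)[CH2:4][S@@:9](=O)[O:2][CH2:7]1>>CC(C)[C:1]([C:8](C)=[CH2:4])=[CH2:7].O=[S:9]=[O:2]`. C1 carries the isopropyl group, C8 carries a methyl group, and C4 and C7 are the methylene positions of the ring, bound to S9 and O2 respectively. Read from left to right, C4-S9 and C7-O2 break. C4-C8 and C1-C7 each rise to a double bond, C8-C1 drops to a single bond, and O2-S9 rises to a double bond as S9 leaves with both its oxygens. As drawn, from left to right, this step is a retro-hetero-Diels-Alder loss of sulfur dioxide from a sultine to a diene.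

The stationary points were located with B3LYP-D3(BJ)/def2-SVP. The saddle point, where the reacting atoms form a ring of six atoms in an endo transition state, and the minima on both sides were optimised there, and each other level in this discussion is a single point on those geometries. Two questions stay open at this stage. How high is the barrier at the level of the geometries, and what is the energy of the whole step? And how far from those figures does each of the other levels place them?

Unless the sentence names something else, read every energy as electronic energy at B3LYP-D3(BJ)/def2-SVP in the gas phase and every barrier as measured from the reactant at its lowest located minimum. For the passage over the saddle point, the calculation finds a barrier that comes to 17.3 kcal/mol in electronic energy above the reactant at its lowest located minimum at B3LYP-D3(BJ)/def2-SVP in the gas phase. For the whole step it returns a reaction energy that comes to 17.3 kcal/mol in electronic energy between the separate, relaxed molecules of the two sides at B3LYP-D3(BJ)/def2-SVP in the gas phase.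

Take the dispersion term next. At B3LYP-D3(BJ)/def2-SVP, in electronic energy, the D3(BJ) dispersion term lowers the barrier, counted from the reactant at its lowest located minimum, by 2.1 kcal/mol. The level that omits this term gives a barrier that comes to 19.4 kcal/mol in electronic energy above the reactant at its lowest located minimum at B3LYP/def2-SVP//B3LYP-D3(BJ)/def2-SVP in the gas phase. Its counterpart for the whole step is a reaction energy that comes to 10.9 kcal/mol in electronic energy between the separate, relaxed molecules of the two sides at B3LYP/def2-SVP//B3LYP-D3(BJ)/def2-SVP in the gas phase.

A second functional enters now, with two basis sets in turn. The first of them yields a barrier that comes to 25.3 kcal/mol in electronic energy above the reactant at its lowest located minimum at M06-2X/6-311+G(d,p)//B3LYP-D3(BJ)/def2-SVP in the gas phase. For the whole step there stands a reaction energy that comes to 19.5 kcal/mol in electronic energy between the separate, relaxed molecules of the two sides at M06-2X/6-311+G(d,p)//B3LYP-D3(BJ)/def2-SVP in the gas phase. From B3LYP-D3(BJ)/def2-SVP to M06-2X/6-311+G(d,p)//B3LYP-D3(BJ)/def2-SVP the barrier, counted from the reactant at its lowest located minimum, rises by 8.0 kcal/mol; both barriers are in electronic energy in the gas phase. The other basis set yields a barrier that comes to 23.7 kcal/mol in electronic energy above the reactant at its lowest located minimum at M06-2X/def2-TZVP//B3LYP-D3(BJ)/def2-SVP in the gas phase. For the whole step it gives a reaction energy that comes to 12.8 kcal/mol in electronic energy between the separate, relaxed molecules of the two sides at M06-2X/def2-TZVP//B3LYP-D3(BJ)/def2-SVP in the gas phase. From B3LYP-D3(BJ)/def2-SVP to M06-2X/def2-TZVP//B3LYP-D3(BJ)/def2-SVP the barrier, counted from the reactant at its lowest located minimum, rises by 6.4 kcal/mol; both barriers are in electronic energy in the gas phase.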